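`C[C:2](C)(/[CH:1]=[CH:5]/C=O)[S:6][C:4]#[N:3]`

C2 carries two methyl groups and S6, the sulfur of a thiocyanate group in which C4 is triple-bonded to N3. C1 joins C2 to C5 and is double-bonded to C5, and C5 carries the aldehyde group. Drawn in full, the step is `C[C:2](C)(/[CH:1]=[CH:5]/C=O)[S:6][C:4]#[N:3]>>C[C:2](C)=[CH:1][C@@H:5](C=O)[N:3]=[C:4]=[S:6]`. N3-C5 forms and S6-C2 breaks, while C1-C5 drops to a single bond, C2-C1 rises to a double bond and C4-S6 rises to a double bond. The step drawn here, read from left to right, is a [3,3]-sigmatropic rearrangement of an allylic cyanate or thiocyanate to an isocyanate or isothiocyanate. At the transition state the reacting atoms form a ring of six atoms.

What should these groups do to the timing? From the structures one would expect the tertiary bond S6-C2 to loosen readily, with the two methyl groups stabilising positive character at C2. The forecaster reasoned that the aldehyde group would make C5 resist the approach of the nitrogen lone pair. It thought that the conjugation of the enal would be given up only late. S6-C2 should therefore change before N3-C5. The path should run in a single stage with no true intermediate.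

Where should the transition state lie, and how high? The forecaster reasoned that a stronger carbon-nitrogen bond would make the step exothermic and push the transition state toward the reactant side. It reasoned that the lost conjugation and the six-centre geometry would pull it back, so it should be central. The forecaster judged that the weak tertiary bond and the deactivating aldehyde group would leave the barrier somewhat below that of an unsubstituted allylic thiocyanate.

Now the calculation. Here the level is B3LYP-D3(BJ)/def2-SVP in the gas phase, energies are told in electronic energy and a barrier is measured from the minimum at the reactant end of the path, save where something else is named. By bond order is meant the Wiberg bond order in the IAO basis, by charge the IAO charge.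

Where do N3-C5 and S6-C2 stand along the path? At 1% of the stretch of the path in which the bonds change, the electronic energy at B3LYP-D3(BJ)/def2-SVP in the gas phase is 4.8 kcal/mol above the minimum at the reactant end of the path, with N3-C5 at 2.86 Å (bond order 0.01), S6-C2 at 2.02 Å (0.78). Then N3-C5 and S6-C2 again: at 49% of that stretch the energy is 15.3 kcal/mol, with N3-C5 at 2.30 Å (bond order 0.19), S6-C2 at 2.77 Å (0.24). At 49% of that stretch the path is not yet at its end: the energy there lies 22.9 kcal/mol above the minimum at the product end of the path. The calculation finds a -7.6 kcal/mol reaction energy between the minima at the two ends of the path, in electronic energy at B3LYP-D3(BJ)/def2-SVP in the gas phase.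

Where does the transition state lie? The transition state comes at 56% of the stretch of the path in which the bonds change. The blind forecast that the transition state would be central holds: the two forming and breaking bonds have made 53% of their change in bond order at the transition state, on average: by that measure (under 40% early, over 60% late) it is central; where it lies on the way, in per cent of the stretch, is another measure.

Do S6-C2 and N3-C5 change together or one after the other? S6-C2 has made half of its change by 31% of the stretch of the path in which the bonds change, and N3-C5 has made half of its change by 70% of that stretch. S6-C2 is further along than N3-C5 at the transition state. The blind forecast that S6-C2 would change before N3-C5 along the path holds: along the path S6-C2 changes before N3-C5.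

How many stages does the path have? The forecast that the path would run in one stage holds: the path has a single stage.

How high is the barrier? The calculation gives a barrier of 25.3 kcal/mol above the minimum at the reactant end of the path, in electronic energy at ωB97M-V/def2-TZVP//B3LYP-D3(BJ)/def2-SVP in the gas phase. Beside it stands a barrier of 15.5 kcal/mol above the minimum at the reactant end of the path, in electronic energy at B3LYP-D3(BJ)/def2-SVP in the gas phase. On the height of the path's own barrier, the blind forecast of 27.0 kcal/mol for the barrier in electronic energy above the minimum at the reactant end of the path at B3LYP-D3(BJ)/def2-SVP in the gas phase came out 11.5 kcal/mol too high. On the same geometries the more reliable ωB97M-V/def2-TZVP gives this step a reaction energy of -1.1 kcal/mol.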